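What sits on the reacting atoms? In the reactant `O=C(NC[C:6](O)=[CH2:4])[CH:2]=O`, C2 is an aldehyde carbon: it carries H2 and a carbonyl oxygen, and its other neighbour is the amide carbonyl carbon. C6 is the inner carbon of an enol double bond. It bears a hydroxyl group and the methylene group that runs on to the amide nitrogen. C4 is the terminal methylene carbon of that double bond.

Which bonds have to change to give `O=C1NC[C:6](O)([CH3:4])[C:2]1=O`? C6-C2 forms, and this closes a five-membered ring that holds the amide. C2-H2 breaks and C4-H2 forms, so C4 is a methyl carbon in the product. C6-C4 drops to a single bond. The four reacting atoms C2, H2, C4 and C6 make a ring of four at the saddle point.

What would one expect from these structures alone? The forecaster reasoned that a hydrogen bridging two carbons in a ring of four atoms is a geometrically awkward and electronically poorly matched arrangement, so it expected a very high barrier. The forecaster thought that the tether and the hydroxyl group on C6 would help only a little. It expected the bond from C2 to H2 to be clearly stretched at the saddle point, while the new carbon-carbon bond should still be long. The forecaster judged that the hydrogen transfer should have gone further in bond order than the ring closure.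

How long are the three bonds at the saddle point? The calculation gives lengths of 1.60 Å for C4-H2 and 1.72 Å for C6-C2 and 1.25 Å for C2-H2 at the transition state. On the ring-closing bond, the forecast of 2.10 Å for C6-C2 came out 0.38 Å too long. On the bond that gives up the hydrogen, the forecast of 1.45 Å for C2-H2 came out 0.20 Å too long.

How far has each bond come? A word on the measure: by bond order is meant the Wiberg bond order in the IAO basis, by charge the IAO charge, at B3LYP-D3(BJ)/def2-SVP on the data set's geometries. The calculation gives C6-C2 with a bond order of 0.64 at the transition state and C2-H2 with a bond order of 0.58. As shares of the change between reactant and product, C6-C2 has made 68% of its change in bond order, and C2-H2 has made 35% of its change in bond order. On which of the two is further along: the blind forecast that C2-H2 would be further along than C6-C2 at the transition state does not hold: at the transition state, C6-C2 is further along than C2-H2.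

What of the new bond to C4? The calculation finds C4-H2 with a bond order of 0.27 at the transition state, and C4-H2 has made 28% of its change in bond order. Held against the ring closure, at the transition state, C4-H2 is less advanced than C6-C2. The former double bond appears as C6-C4 with a bond order of 1.13 at the transition state.

Where does the saddle point stand between the two sides? By the calculated bond orders, on average the three forming and breaking bonds stand at 44% of their change in bond order, and the saddle point is central.

How is the charge spread over the ring of four? The calculation puts a charge of -0.20 e on C4 at the transition state and a charge of 0.12 e on H2. The two carbons that join carry a charge of 0.18 e on C2 and a charge of 0.18 e on C6.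

How high is the barrier? The convention comes before the number: energies are given in electronic energy at B3LYP-D3/TZVP in the gas phase, unless something else is named, and a barrier is counted from the reactant as the data set optimised it on its own. The energies are the RGD1 data set's own, at B3LYP-D3/TZVP; the set assigned the saddle point to this reaction with a trained classifier and reports no path followed from it at a DFT level; bond orders and charges are ours, at B3LYP-D3(BJ)/def2-SVP on the data set's geometries. For this step the calculation gives a 58.3 kcal/mol barrier in electronic energy at B3LYP-D3/TZVP in the gas phase (above the reactant as the data set optimised it on its own). On that height, the blind forecast of 60.0 kcal/mol for the barrier in electronic energy at B3LYP-D3/TZVP in the gas phase (above the reactant as the data set optimised it on its own) came out 1.7 kcal/mol too high, which counts as a hit.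

How do the two sides compare? The calculation gives a reaction energy of -7.9 kcal/mol in electronic energy at B3LYP-D3/TZVP in the gas phase (between the molecules of the two sides, each as the data set optimised it on its own). For the way back it gives a reverse barrier of 66.2 kcal/mol in electronic energy at B3LYP-D3/TZVP in the gas phase (above the product as the data set optimised it on its own).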